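`[NH:3]1[CH2:7][CH2:1][CH2:2][C@@H:4]([CH2:5]1)[c:6]1nnc(o1)-c1n(cc([N+]([O-])=O)c1)C`

The oxadiazole ring, the pyrrole ring on its far carbon, the methyl group on the pyrrole nitrogen, the nitro group on a pyrrole carbon and the handedness at C4 stay the same on both sides of this step: `[NH:3]1[CH2:7][CH2:1][CH2:2][C@@H:4]([CH2:5]1)[c:6]1nnc(o1)-c1n(cc([N+]([O-])=O)c1)C`.

No bond forms or breaks: this is a piperidine ring moving out of its chair.

The moving part is the saturated ring C4-C5-N3-C7-C1-C2, which holds a single nitrogen, N3, among its carbons. C5 is the methylene group between C4 and N3, while C7, C1 and C2 complete the ring on the other side, with C7 across from C4 and C2 across from N3.

The neural network potential OrbMol v2 supplied both energies and geometries.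

Two ring atoms carry something other than ring neighbours and methylene hydrogens. C4 holds C6, the oxadiazole carbon, through the bond C4-C6, and the whole aromatic pair hangs from the ring at that point. N3 holds H3 through the bond N3-H3. As the ring folds, both substituents ride on their ring atoms and swing with them.

The drawing leaves the folding itself open. Which way do C6 and H3 point at the start? The chair is the one in which C6 on C4 is axial and H3 on N3 is axial. The path starts from this chair, which need not be the lower one.

Which ring shapes bound the step? The two minima are a chair and a twist-boat.

How far has the ring's puckering moved by the top of the path? At the transition state the ring's puckering amplitude comes to 0.53 Å; it is 0.52 Å in the chair and 0.75 Å in the twist-boat.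

Does the geometry at N3 take part in the motion? In the chair the sum of the three bond angles at N3 is about 335°, at the transition state 332°, in the twist-boat about 335°.

The potential stands in for ωB97M-V with def2-TZVPD.

What energy does the passage from one shape to the other require?

The zero is the first minimum, in gas-phase electronic energy.

The step requires a barrier of 10.2 kcal/mol.

The path began from one initial conformer.

Counted from the start, the final form is 4.3 kcal/mol higher.

The twist-boat is held by a return barrier of 5.9 kcal/mol.

This is the first leg of a ring inversion; the way on to the other chair was not computed.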